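The reactant side holds one molecule: a ketone carbonyl flanked by two alkenyl carbons, one bearing a methyl group, the other a carboxylic acid group; each carries a terminal methylene. The reaction as drawn is `C=[C:2]([C:4](=O)O)[C:8](=O)[C:7](=C)C>>C=[C:7](C)[C:4](=O)O.C=[C:2]=[C:8]=O`. C4-C7 forms, while C4-C2 and C8-C7 break, giving methacrylic acid and a cumulated ketene. The reacting atoms form a ring of four atoms at the transition state. In the calculation, at the product end of the path the product molecules lie side by side in one complex.

In the order reactant end of the path, transition state, product end, the bonds that change have these Wiberg orders (IAO basis, at B3LYP-D3(BJ)/def2-SVP): C4-C7 0.00, 0.56, 1.00; C4-C2 0.99, 0.83, 0.00; C8-C7 1.00, 0.23, 0.00; C8-C2 0.97, 1.18, 1.81. C8-C7 joins the ketone carbonyl carbon to the methyl-bearing alkenyl carbon, and C4-C2 joins the acid carbon to the other alkenyl carbon; among the bonds that form or break the one furthest along at the transition state is C8-C7, which breaks, at 78% of its change in bond order; the one least far along is C4-C2, which breaks, at 16%. A synchronicity of 1 would mean that the bonds that form or break (C4-C7, C4-C2 and C8-C7) have all gone through the same share of their change in bond order at the transition state; it is 0.66, and the bonds that only change their order are not counted in it. C4-C7 makes up 54% of the stretching of the three forming and breaking bonds in the transition state's imaginary mode (575i cm-1): the largest share.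

Again reactant end, transition state, product end of the path: the labelled atoms' IAO charges, at B3LYP-D3(BJ)/def2-SVP, in e: C4 0.51, 0.46, 0.51; C2 -0.10, -0.08, -0.23; C8 0.36, 0.50, 0.38; C7 -0.03, -0.07, -0.03. C8 is the ketone carbonyl carbon of the reactant and the carbonyl carbon of the ketene on the product side; at the transition state C8 is more positive than at the reactant end of the path, by 0.14 e, and than at the product end, by 0.12 e. Added up over the changing bonds that end at one atom, the Wiberg orders at the reactant end of the path, at the transition state and at the product end come to: C8 (C8-C7 and C8-C2): 1.97, 1.41, 1.81, lowest at the transition state. Of every 100 labelled carbon and hydrogen atoms, in the steps computed for this set as this one was, that have two or more changing bonds and are more positive at the transition state than at either end of the path, the sum of these bonds' orders is lowest at the transition state, by 0.10 or more against both ends, in 84, neither lowest nor highest by that much in 15, and highest in 1; C8 is one of the 84 with the lowest sum at the transition state. For the passage of the carboxylic acid group from C2 to C7 the computed path has an 87.2 kcal/mol barrier in electronic energy above the minimum at the reactant end of the path at ωB97M-V/def2-TZVP//B3LYP-D3(BJ)/def2-SVP in the gas phase.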